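Which bonds have to be made and broken in the step `[CH3:9][OH:6].C[C:4](COC(F)(F)F)=[O:8]>>[CH2:9]=[O:6].C[C@H:4](COC(F)(F)F)[OH:8]`, and what sits at the reacting atoms?

The step drawn here, read from left to right, is an uncatalysed transfer of two hydrogens from an alcohol to a carbonyl group.

H9-C4 and H6-O8 have to be made; H9-C9 and O6-H6 have to be broken. The alcohol is methanol, `[CH3:9][OH:6]`: C9 carries O6 and three hydrogens, H9 among them, and O6 carries H6. The ketone is `C[C:4](=[O:8])COC(F)(F)F`. Its carbonyl carbon C4 is double-bonded to O8, carries no hydrogen, and bears a methyl group and a methylene group; that methylene group is linked through an ether oxygen to a trifluoromethyl group. H9 passes from C9 to C4, and H6 passes from O6 to O8. C9-O6 rises to a double bond, and C4-O8 drops to a single bond. One product is formaldehyde, `[CH2:9]=[O:6]`, where C9 carries two hydrogens and O6 carries none. The other is the alcohol `C[C@@H:4]([OH:8])COC(F)(F)F`, where O8 carries the former H6. In it C4 bears the former H9, O8, the methyl group and the methylene group, four different groups, and is drawn with one configuration.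

The level is B3LYP-D3(BJ)/def2-SVP throughout, and the kind of energy is electronic; every structure stays as optimised in the gas phase; a solvent model changes the energy alone; the zero of every barrier is the separated molecules. For this step a barrier of 22.5 kcal/mol in the gas phase stands beside one of 25.1 kcal/mol in a conductor-like polarizable continuum model of acetonitrile; that makes a shift of +2.6 kcal/mol. Among the steps counted for the class, 249 in all, the median shift of the barrier is +2.4 kcal/mol; eight of ten lie between +1.7 kcal/mol and +3.0 kcal/mol; this step belongs to those counted and lies within that span. With a further step of the class in view, its barrier in the gas phase plus 2.4 kcal/mol stands for the one in the conductor-like model of acetonitrile, plus or minus 0.7 kcal/mol, the farthest that the span runs from its median; the margin is as wide as the shift scatters in the class and says nothing of a model's accuracy. With this step's own numbers the rule reads 22.5 kcal/mol plus 2.4 kcal/mol, or 24.9 kcal/mol; the calculation in the conductor-like model of acetonitrile gives 25.1 kcal/mol; the gap, 0.2 kcal/mol, lies inside the margin; without the 2.4 kcal/mol of the rule the gap is 2.6 kcal/mol. This step's gas-phase barrier is better taken from ωB97M-V/def2-TZVP, which on the same geometries gives 31.5 kcal/mol.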